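I read the drawing first: `c12c(nc(NCC[N:2](CCNc3[nH]c4c(cccc4)n3)C)[nH]2)cccc1.[CH3:4][Br:8]>>c1c2[nH]c(NCC[N+:2]([CH3:4])(C)CCNc3[nH]c4ccccc4n3)nc2ccc1.[Br-:8]`. N2 carries one methyl group and two arms. Each arm runs through two methylene groups to a secondary amine nitrogen, and that nitrogen is bonded to a fused ring system. N2 has no hydrogen on it. C4 carries three hydrogens and Br8. The drawing shows a halide displacement at carbon by a tertiary amine. So N2-C4 forms and C4-Br8 breaks. In the product N2 bears a formal positive charge, and Br8 stands alone as an anion.

Two things are open. How high is the saddle point of this step? And what exactly do I mean by that height, when one saddle point can carry several numbers?

I commit to one convention: gas-phase electronic energy is meant, counted from the separate molecules, where nothing else is named. OrbMol v2 (a neural network potential) supplied the energies and coordinates. On that convention the step has a barrier of 25.9 kcal/mol in electronic energy above the separated molecules. The path was followed from one initial conformer.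

I move to free energy. Its treatment of low modes after Grimme places the entropy of each vibration between that of a harmonic oscillator and that of a free rotor, closer to the rotor the softer the vibration, and it keeps zero-point energy and enthalpy harmonic. Free energy gives this step a barrier of 39.7 kcal/mol in free energy (low modes treated after Grimme, at 298 K and 1 atm) above the separate molecules. On the scale of free energy, the barrier from the separated molecules is 13.8 kcal/mol above its value in electronic energy.

Now the count itself. Where do I count from? The two partners give me a second choice. I take that second choice in electronic energy, and the step shows a barrier of 28.4 kcal/mol in electronic energy above the complex of the two partners. From the complex of the two partners the electronic barrier is 2.5 kcal/mol higher than from the separated molecules. I finish with free energy on that same count, and I write down a barrier of 31.9 kcal/mol in free energy above the complex of both partners. The potential was built to copy ωB97M-V with def2-TZVPD.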